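`C[C:4](=[O:2])[O:8][CH2:9][CH2:3]c1ccccn1`

H3-O2, H3-C3 and C9-O8 are the bonds to be made and broken in `C[C:4](=[O:2])[O:8][CH2:9][CH2:3]c1ccccn1>>C[C:4]([OH:2])=[O:8].c1ccc([CH:3]=[CH2:9])nc1`.

As drawn, from left to right, this step is an ester pyrolysis (syn elimination of an acid from a carboxylic or carbonic ester).

What is the molecule on the left? It is the acetate ester `C[C:4](=[O:2])[O:8][CH2:9][CH2:3]c1ccccn1`: an acetyl group on O8, and on the other side of O8 a two-carbon chain, C9 then C3, that ends at a pyridine ring.

What sits at the reacting atoms? C4 is the carbonyl carbon, with a methyl group, a double bond to O2 and a single bond to O8. C9 carries O8 and two hydrogens. C3 carries H3, one further hydrogen and the pyridine ring, joined through the ring carbon next to the ring nitrogen.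

Which bonds change? H3 passes from C3 to O2: H3-C3 breaks and H3-O2 forms. C9-O8 breaks. C4-O2 drops to a single bond, O8-C4 rises to a double bond, and C3-C9 rises to a double bond.

What stands on the right? There are two separate molecules. Acetic acid, `C[C:4](=[O:8])[OH:2]`, holds the former H3 on O2 and has O8 as its carbonyl oxygen. The vinylpyridine `[CH2:9]=[CH:3]c1ccccn1` has C3 as the ring-bound alkene carbon and C9 as its methylene end.

The energies are electronic, in the gas phase; both levels are run on one set of geometries, from B3LYP-D3(BJ)/def2-SVP; reaction energies are differences between the separate, relaxed molecules of the two sides.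

This step's reaction energy is 17.9 kcal/mol at B3LYP-D3(BJ)/def2-SVP and 13.4 kcal/mol at B3LYP-D3(BJ)/def2-TZVP; that is a shift of -4.5 kcal/mol.

For this class (220 counted steps), shifts run from -6.3 kcal/mol to -4.7 kcal/mol in eight cases of ten, with a median of -5.3 kcal/mol; this step is among those counted and lies over that span.

Given a further step of the class, the class's rule gives that step's reaction energy at B3LYP-D3(BJ)/def2-TZVP as the one at B3LYP-D3(BJ)/def2-SVP less 5.3 kcal/mol, usually to within 1.0 kcal/mol, as far as that span reaches from the median; such a margin covers the move from one level to the other and says nothing of the error left at the second.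

On this step: 17.9 kcal/mol less 5.3 kcal/mol gives 12.6 kcal/mol, against 13.4 kcal/mol at B3LYP-D3(BJ)/def2-TZVP; the difference, 0.8 kcal/mol, is inside the margin; a step beyond the span's end nearer the median can still lie inside the margin, which is the span's longer side.

How often such an estimate holds was counted on some computed cases of the class; for further cases it may hold less often.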